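Groups at the reacting atoms, read straight off the drawing: `FC(F)[C:4]#[N+:2][S-:1].FC(F)(F)Oc1ccc([C:3]#[N:6])cc1>>FC(F)[c:4]1[n:2][s:1][c:3](-c2ccc(OC(F)(F)F)cc2)[n:6]1`. On the left partner, C4 carries a difluoromethyl group: one carbon bearing two fluorines and a hydrogen, joined directly to C4. C4 is triply bonded to N2, N2 bears the formal plus charge, and S1 hangs on N2 as the terminal atom with the formal minus charge. Neither N2 nor S1 bears any group beyond these links. On the other partner, C3 is the cyano carbon, joined directly to a benzene ring, and N6 is the terminal cyano nitrogen with nothing else on it. That ring has a trifluoromethoxy group para to the ring carbon bearing C3, so the oxygen and the three fluorines of that group sit several bonds away from C3. The step drawn here, read from left to right, is a 1,3-dipolar cycloaddition of a nitrile sulfide to a nitrile.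

Now the account, bond by bond. C4-N6 forms: the carbon with the difluoromethyl group joins the nitrogen of the cyano group. S1-C3 forms: the terminal sulfur joins the cyano carbon. Those are the two new bonds. No bond breaks, and every atom of both molecules ends up in the product. C4-N2 and N6-C3 are the two bonds that give up bond order: each is drawn as a triple bond on the left and stands as a ring bond on the right.

The product is a thiadiazole, a five-membered ring of one sulfur, two nitrogens and two carbons. Walking round it from the sulfur gives S1, N2, C4, N6, C3, and back to S1. N6 sits between the two carbons, and S1 sits between N2 and C3. The difluoromethyl group stays on C4. The aryl group, with its trifluoromethoxy substituent, stays on C3. The formal charges of the left partner are gone, and the product is drawn neutral at every atom.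

A bond's progress is the share made of its change in Wiberg bond order from end to end of the path; the energies, electronic, in the gas phase, at B3LYP-D3(BJ)/def2-SVP, count from the complex of the two partners. 12.8 kcal/mol is the barrier, -48.2 kcal/mol the reaction energy. The saddle point has C4-N6 at 2.02 Å (bond order 0.31) and S1-C3 at 2.79 Å (bond order 0.21). On the mean the two forming bonds have come 21% of their way at the saddle point; the 55 steps of its class computed alike show a median of 20%, eight of ten between 17% and 22%: this step lies at the upper edge of that span, within a point of its end. Cut in two at their median reaction energy, -51.7 kcal/mol, these steps part so: the more downhill half has its saddle points at a median of 18%, the other half at 21%: in this class the bonds have come less far at the saddle points of the more downhill steps; this step is of the less downhill half. Its class beside two others computed alike, in the order of their median reaction energies; each gives that median and the median of how far the bonds have come at the saddle points: this step's class, 55 steps: -51.7 kcal/mol, 20%; a 1,3-dipolar cycloaddition of a nitrile oxide to an imine, 35 steps: -33.2 kcal/mol, 24%; a loss of dinitrogen from a 2,5-disubstituted tetrazole to a nitrile imine, 256 steps: +19.1 kcal/mol, 68%. Within 3 points of the median of this step's class: there lie eight of ten or more of its steps, and so much a next step of the class has to allow for; less far the more downhill that next step is.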